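`CC/[CH:7]=[N+:2](/C)[O-:6].C[C:5](C(F)(F)F)=[CH2:8]`

Let us begin with the ring of five atoms that the reacting atoms form at the saddle point, C7, N2, O6, C5 and C8, in the step `CC/[CH:7]=[N+:2](/C)[O-:6].C[C:5](C(F)(F)F)=[CH2:8]>>CC[C@H:7]1[N:2](C)[O:6][C@@:5](C)(C(F)(F)F)[CH2:8]1`. The step drawn here, read from left to right, is a 1,3-dipolar cycloaddition of a nitrone to an alkene. On the left, C7 carries the ethyl group and a hydrogen and is double-bonded to N2, which holds a methyl group and O6. On the other molecule, C5 bears a methyl group and the trifluoromethyl group, and C8 is the methylene end. C7-C8 and O6-C5 are the new bonds. C7-N2 drops to a single bond, and C8-C5 drops to a single bond. The saddle point on our board is endo, with the methyl group as the reference on the alkene.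

The saddle point and the minima on both sides were optimised at B3LYP-D3(BJ)/def2-SVP in the gas phase, and each further level here is a single point on those structures. How high is the barrier at each level? What does each level give for the reaction energy? And how large is each shift from the level of the geometry?

We now need a convention for the energies. Energies are given in electronic energy at B3LYP-D3(BJ)/def2-SVP in the gas phase and a barrier is counted from the separated molecules, unless something else is named. The calculation gives a barrier of 7.6 kcal/mol at B3LYP-D3(BJ)/def2-SVP in the gas phase, in electronic energy, above the separated molecules. For the step as a whole we find a -30.1 kcal/mol reaction energy at B3LYP-D3(BJ)/def2-SVP in the gas phase, in electronic energy, between the separate, relaxed molecules of the two sides.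

We start the single points with M06-2X/def2-TZVP. Here we have a barrier of 15.2 kcal/mol at M06-2X/def2-TZVP//B3LYP-D3(BJ)/def2-SVP in the gas phase, in electronic energy, above the separated molecules. The two sides of the step show a -31.2 kcal/mol reaction energy at M06-2X/def2-TZVP//B3LYP-D3(BJ)/def2-SVP in the gas phase, in electronic energy, between the separate, relaxed molecules of the two sides. From B3LYP-D3(BJ)/def2-SVP to M06-2X/def2-TZVP//B3LYP-D3(BJ)/def2-SVP the barrier, counted from the separated molecules, rises by 7.6 kcal/mol; both barriers are in electronic energy in the gas phase.

Next on the board, with the same basis set, comes PBE0-D3(BJ)/def2-TZVP. This single point yields a barrier of 12.5 kcal/mol at PBE0-D3(BJ)/def2-TZVP//B3LYP-D3(BJ)/def2-SVP in the gas phase, in electronic energy, above the separated molecules. For the two sides we write down a -30.2 kcal/mol reaction energy at PBE0-D3(BJ)/def2-TZVP//B3LYP-D3(BJ)/def2-SVP in the gas phase, in electronic energy, between the separate, relaxed molecules of the two sides. From B3LYP-D3(BJ)/def2-SVP to PBE0-D3(BJ)/def2-TZVP//B3LYP-D3(BJ)/def2-SVP the barrier, counted from the separated molecules, rises by 4.9 kcal/mol; both barriers are in electronic energy in the gas phase.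

We keep that basis set once more for ωB97X-D/def2-TZVP. Now the board carries a barrier of 16.3 kcal/mol at ωB97X-D/def2-TZVP//B3LYP-D3(BJ)/def2-SVP in the gas phase, in electronic energy, above the separated molecules. Beside it goes a -29.5 kcal/mol reaction energy at ωB97X-D/def2-TZVP//B3LYP-D3(BJ)/def2-SVP in the gas phase, in electronic energy, between the separate, relaxed molecules of the two sides. From B3LYP-D3(BJ)/def2-SVP to ωB97X-D/def2-TZVP//B3LYP-D3(BJ)/def2-SVP the barrier, counted from the separated molecules, rises by 8.7 kcal/mol; both barriers are in electronic energy in the gas phase.

Finally we hold on to that functional and change the basis set. The computed value is a barrier of 13.9 kcal/mol at ωB97X-D/6-311+G(d,p)//B3LYP-D3(BJ)/def2-SVP in the gas phase, in electronic energy, above the separated molecules. For the two sides we note a -31.1 kcal/mol reaction energy at ωB97X-D/6-311+G(d,p)//B3LYP-D3(BJ)/def2-SVP in the gas phase, in electronic energy, between the separate, relaxed molecules of the two sides. From B3LYP-D3(BJ)/def2-SVP to ωB97X-D/6-311+G(d,p)//B3LYP-D3(BJ)/def2-SVP the barrier, counted from the separated molecules, rises by 6.3 kcal/mol; both barriers are in electronic energy in the gas phase.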